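In `CO[C:2]1=[N:4][C@H:1](OC)[CH2:3]1>>CO[C:2](/[N:4]=[CH:1]/OC)=[CH2:3]` the bond to be broken is C3-C1, the double bonds to be made are C3-C2 and N4-C1, and C2-N4 is the double bond to be given up. The reactant, `CO[C:2]1=[N:4][C@H:1](OC)[CH2:3]1`, is a ring of four atoms, running from C1 to C3, on to C2, on to N4 and back to C1. The product, `CO[C:2](/[N:4]=[CH:1]/OC)=[CH2:3]`, is an open chain of the same four atoms in the order C3, C2, N4, C1. As drawn, from left to right, this step is a four-electron ring opening of a 1-azetine.

Take the ring of the reactant atom by atom. C2 and N4 are joined by the ring's one double bond. C1 and C3 are saturated carbons, joined to one another by the single bond that is to go. In the step, C3-C1 breaks. C3-C2 rises to a double bond. N4-C1 rises to a double bond. C2-N4 drops to a single bond. The drawn change is thus a shift of bonding along the four atoms, and the chain of the product has its two double bonds at its two ends, with the single bond C2-N4 between them. Nothing enters or leaves, and the product is an isomer of the reactant.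

Now the groups on these atoms. C2 bears a methoxy group, through its oxygen, in the reactant and in the product. C1 also bears a methoxy group, and with it one hydrogen. In the reactant C1 is a stereocentre with its configuration drawn; in the product C1 is a doubly bonded carbon, and this stereocentre is gone. C3 is a methylene carbon with two hydrogens and no other group: in the ring it links C1 to C2, and in the product it is the methylene end of the chain. N4 carries neither a hydrogen nor a substituent in either structure. The two methoxy groups thus stand on the two ring carbons flanking N4, and in the product they stand on the carbons on either side of N4 again.

Counted from the minimum at the reactant end of the path, the energies are electronic, at B3LYP-D3(BJ)/def2-SVP in the gas phase; how far a bond has come is measured by the share made of its change in Wiberg bond order from end to end of the path. 22.5 kcal/mol is the barrier, -9.1 kcal/mol the reaction energy. The saddle point in numbers: C3-C1 2.10 Å (bond order 0.51). There the breaking bond has come 49% of its way; in its class, 284 steps computed alike, the median is 46% and eight of ten lie between 44% and 50%: this step lies at the upper edge of that span, within a point of its end. Of these steps the half with a reaction energy of -6.2 kcal/mol or under has its saddle points at a median of 45%, the other half at 47%: in this class the bonds have come less far at the saddle points of the more downhill steps; this step is of the more downhill half. Three classes, computed alike and ordered by their median reaction energies, each with that median and, behind it, the median of how far the bonds have come at its saddle points: 45 steps of the kind an addition of a singlet carbene to an alkyne (a cyclopropene forms): -66.8 kcal/mol, 26%; 120 steps of the kind a propargyl Claisen-type [3,3]-sigmatropic rearrangement to an allene: -24.9 kcal/mol, 38%; this step's own class, 284 steps: -6.2 kcal/mol, 46%. A next step of this step's class has 4 points to allow for around the class's median: eight of ten or more of its steps keep within that; less far the more downhill that next step is.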